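Which bonds are made and which bonds change their order in `C1COC([C:6](/[CH:4]=[CH:7]/COC[CH:2]=[CH2:3])=[CH2:8])O1>>C1COC([C:6]2=[CH:4][C@H:7]3COC[C@@H:2]3[CH2:3][CH2:8]2)O1`, and what stands at each reacting atom?

As drawn, from left to right, this step is an intramolecular Diels-Alder reaction.

Two bonds are made: C7-C2 forms and C8-C3 forms, and none breaks as drawn. Three double bonds each give up a bond: C7-C4 drops to a single bond, C6-C8 drops to a single bond and C2-C3 drops to a single bond. Between them, C4-C6 rises to a double bond.

The reactant `[CH2:3]=[CH:2]COC/[CH:7]=[CH:4]/[C:6](=[CH2:8])C1OCCO1` is one open chain with a ring at one end, and every reacting atom belongs to this one molecule. Its conjugated diene runs over four carbons: C8, C6, C4 and C7. C8 is a terminal methylene carbon. C6 bears no hydrogen; its substituent is a dioxolane ring, attached through the acetal carbon between the two ring oxygens. C4 bears one hydrogen. C7 bears one hydrogen and a tether of three atoms: a methylene group, an ether oxygen and a second methylene group. The tether ends at C2, which bears one hydrogen and is doubly bonded to C3, a terminal methylene carbon.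

The product `[CH:4]1=[C:6](C2OCCO2)[CH2:8][CH2:3][C@H:2]2COC[C@H:7]12` has two new rings. A six-membered carbon ring runs through C6, C4, C7, C2, C3 and C8, and a five-membered ring runs through C7, C2, the two methylene groups and the ether oxygen. The new bond C7-C2 is shared by both rings. C7 and C2 are now stereocentres with one hydrogen each, C3 and C8 are ring methylene groups, and the dioxolane ring stands on C6 at the ring's one double bond.

Both barriers count from the reactant at its lowest located minimum, at B3LYP-D3(BJ)/def2-SVP in the gas phase, with geometries and harmonic frequencies of that level; in this class one molecule passes through the saddle point.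

Zero-point energy is what a molecule's vibrations keep at absolute zero; a barrier takes in its change from starting point to saddle point.

22.2 kcal/mol in electronic energy, 22.8 kcal/mol with zero-point energy: a correction of +0.6 kcal/mol.

338 reactions counted for the class: a median correction of +0.8 kcal/mol, four in five between +0.4 kcal/mol and +1.1 kcal/mol.

For a further reaction of the class: its electronic barrier plus 0.8 kcal/mol, margin 0.4 kcal/mol: enough in at least four of five counted reactions.

Here: 23.0 kcal/mol by the sum, 22.8 kcal/mol by the calculation: 0.2 kcal/mol apart, inside the margin.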